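Let us start with what sits around the ring in `N#C[C:2]1(C#N)[CH2:7][N:3]1c1ccc(-c2ccc(Cl)cc2)cc1>>N#C[C-:2](C#N)[N+:3](c1ccc(-c2ccc(Cl)cc2)cc1)=[CH2:7]`. The left-hand structure holds a three-membered ring of two carbons and one nitrogen. C2 carries two cyano groups, and C7 is a plain methylene carbon with two hydrogens. N3 carries a phenyl ring, and that ring bears a chlorophenyl ring at its para position. So the two ring carbons look quite different as drawn: one has both cyano groups, the other has only hydrogens.

The step drawn here, read from left to right, is a ring opening of an aziridine to an azomethine ylide.

Now we compare the two sides of the board. C2-C7 breaks, and that is the one bond lost. N3-C7 rises to a double bond, at least as drawn. On the right, N3 has a formal positive charge and C2 a formal negative one, and C2 keeps both cyano groups.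

That leaves us with several open questions. How long is C2-C7 at the saddle point? How far has each of these two bonds changed by then? Which carbon takes up electrons as the ring bond stretches? And how high is the climb? We need one convention on the board before we go on: the charges are IAO charges and the bond orders are of Wiberg's kind, in the IAO basis, at B3LYP-D3(BJ)/def2-SVP.

We take the stretch of the ring bond to begin with. The optimised structures have C2-C7 measuring 1.52 Å at the reactant end of the path and C2-C7 measuring 2.00 Å at the transition state. The saddle point also carries a bond order of 0.52 for C2-C7, alongside a bond order of 1.23 for N3-C7. In terms of progress, C2-C7 has made 57% of its change in bond order. As for its place on the path, the saddle point is central, and the path has a single stage.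

Now for the electrons, and we look at each carbon at both points. The calculation places 0.05 e on C2 at the reactant end of the path, then -0.03 e on C2 at the transition state. At the methylene end, C7 has -0.12 e on C7 at the reactant end of the path, then -0.10 e on C7 at the transition state.

That brings us to the energies, and we fix the convention for them here: unless something else is named, an energy here is an electronic energy with zero-point energy at ωB97M-V/def2-TZVP on geometries from B3LYP-D3(BJ)/def2-SVP in the gas phase, and a barrier is counted from the minimum at the reactant end of the path. The climb to the saddle point comes out as a barrier of 30.9 kcal/mol in electronic energy with zero-point energy above the minimum at the reactant end of the path at ωB97M-V/def2-TZVP//B3LYP-D3(BJ)/def2-SVP in the gas phase. Where does the step end? The calculation closes it with a reaction energy of 6.4 kcal/mol in electronic energy with zero-point energy between the minima at the two ends of the path at ωB97M-V/def2-TZVP//B3LYP-D3(BJ)/def2-SVP in the gas phase.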